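I start from the drawing: `CO[c:4]1nc[cH:8][n:5][n:6]1.CC(C)C[C:2]#[CH:1]>>CO[c:4]1nc[cH:8][cH:1][c:2]1CC(C)C.[N:5]#[N:6]`. C4 carries the methoxy group and sits in the ring between N6 and a second ring nitrogen. C8 carries a hydrogen and sits next to N5. N5 and N6 are joined to each other. In the alkyne, C2 carries the isobutyl group and C1 carries a hydrogen. Partner A is `CO[c:4]1nc[cH:8][n:5][n:6]1`, which bears C4, N5, N6 and C8, and partner B is `[CH:1]#[C:2]CC(C)C`, which bears C1 and C2. As drawn, from left to right, this step is a Diels-Alder reaction of a triazine or pyridazine with an alkyne in which dinitrogen leaves in the same kinetic step. From the saddle point the path followed at this level leads down to the aromatic ring and dinitrogen and passes the bicyclic adduct's geometry without stopping at a minimum.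

Now the bonds. C4-C2 forms. C8-C1 forms. C4-N6 breaks. N5-C8 breaks. I note the pairing: the carbon with the methoxy group meets the carbon with the isobutyl group, and the two carbons with hydrogens meet each other. N5 and N6 end up as dinitrogen.

I go to the transition state. Which of the two new bonds is the shorter there? C8-C1 at the transition state, 2.00 Å, is shorter than C4-C2, 2.32 Å. And the two ring bonds that must break? C4-N6 at the transition state, 1.38 Å, and N5-C8, 1.40 Å, are about the same. I compare them with the starting ring, which has a C4-N6 distance of 1.35 Å at the reactant end of the path and an N5-C8 distance of 1.34 Å.

Lengths alone give me no common scale, so I need a measure of progress. The bond orders are of Wiberg's kind, in the IAO basis and the charges are IAO charges, at B3LYP-D3(BJ)/def2-SVP. I take the new bonds. C4-C2 stands at 21% of its change in bond order at the transition state, and C8-C1 stands at 32% of its change in bond order. Then the ring bonds. C4-N6 stands at 11% of its change in bond order, and N5-C8 stands at 18% of its change in bond order. Where does that place the saddle point? On average the four forming and breaking bonds stand at 20% of their change in bond order, and the saddle point is early.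

What is the sequence along the way? Along the path C8-C1 changes before C4-N6, and along the path N5-C8 lags behind C4-C2. Along the path N5-C8 and C4-N6 change together. I still want the shape of the whole path. The path runs in two stages through a single transition state, with no minimum between them.

Which partner gives electrons? I compare the two orbital gaps. The gap from the HOMO of partner B to the LUMO of partner A at B3LYP-D3(BJ)/def2-SVP, 5.2 eV, is smaller than the gap from the HOMO of partner A to the LUMO of partner B at B3LYP-D3(BJ)/def2-SVP, 7.5 eV.

Now the energy. What follows is electronic energy at ωB97M-V/def2-TZVP on geometries from B3LYP-D3(BJ)/def2-SVP in the gas phase, with each barrier counted from the separated molecules, wherever nothing else is named. How high is the climb? The calculation arrives at a barrier of 26.3 kcal/mol above the separated molecules, in electronic energy at ωB97M-V/def2-TZVP//B3LYP-D3(BJ)/def2-SVP in the gas phase. What does it cost to bend each partner into shape? The electronic distortion energy of partner A at B3LYP-D3(BJ)/def2-SVP in the gas phase, 23.1 kcal/mol, is larger than that of partner B, 14.0 kcal/mol. I set the interaction against those costs. The 23.1 kcal/mol of electronic energy to distort partner A, the 14.0 kcal/mol of electronic energy to distort partner B and the electronic interaction energy of -15.1 kcal/mol between them add up to the barrier of 22.0 kcal/mol in electronic energy above the separated molecules at B3LYP-D3(BJ)/def2-SVP in the gas phase. Where does the step end? It ends with a -99.8 kcal/mol reaction energy between the separate, relaxed molecules of the two sides, in electronic energy at ωB97M-V/def2-TZVP//B3LYP-D3(BJ)/def2-SVP in the gas phase.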